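Look at the step as drawn, `CC(=O)Oc1cc[c:9]([O:2][C:6](C)=[S:3])cc1>>CC(=O)Oc1cc[c:9]([S:3][C:6](C)=[O:2])cc1`: C9-S3 has to form and C9-O2 has to break. As drawn, from left to right, this step is a 1,3 shift of an aryl group from oxygen to sulfur in O-aryl thiono compounds. What sits on and around those atoms? C9 is a ring carbon, and the ring carbon opposite it carries an acetoxy group. O2 links C9 to C6, C6 bears a methyl group, and S3 is joined to C6 by a double bond. Is that all you have to account for? Look at C6 again: going from the left side to the right, O2-C6 rises to a double bond and C6-S3 drops to a single bond.

That leaves you with some open questions. Does the path stop at an intermediate on the way? How far has each bond come at the saddle point? How high is the climb, and where does the step end?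

Take the path as a whole: the path has a single stage. Now go to the saddle point, where the optimised structure has 2.30 Å for C9-S3 and 1.87 Å for C9-O2 at the transition state. For scale, take the two ends of the path: the reactant has C9-O2 measuring 1.39 Å at the reactant end of the path, and the product has C9-S3 measuring 1.78 Å at the product end of the path.

Lengths of two different bonds need a common measure, and bond orders supply one. A word on the terms: the charges are IAO charges and the bond orders are of Wiberg's kind, in the IAO basis, at B3LYP-D3(BJ)/def2-SVP. At the saddle point you find a bond order of 0.54 for C9-S3 at the transition state and a bond order of 0.43 for C9-O2. How far is that? C9-S3 has covered 52% of the way to its product bond order, and C9-O2 has covered 55% of the way to its product bond order. Which of the two has come further? C9-O2 and C9-S3 are about equally far along at the transition state. Turn to C6, where the saddle point has a bond order of 1.49 for O2-C6 at the transition state and a bond order of 1.38 for C6-S3. And where between reactant and product do you stand? This is a central transition state.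

What happens to the charge on the two atoms that trade C9 between them? For O2 the calculation has -0.28 e on O2 at the reactant end of the path, then -0.35 e on O2 at the transition state. For S3 it has -0.14 e on S3 at the reactant end of the path, then -0.04 e on S3 at the transition state.

Now the climb itself. For the energies, the level is ωB97M-V/def2-TZVP//B3LYP-D3(BJ)/def2-SVP in the gas phase, the energies are given in electronic energy and a barrier is counted from the minimum at the reactant end of the path, unless something else is named. The calculation arrives at a barrier that comes to 44.8 kcal/mol above the minimum at the reactant end of the path, in electronic energy at ωB97M-V/def2-TZVP//B3LYP-D3(BJ)/def2-SVP in the gas phase. Does a continuum medium change the picture for this saddle point? Going from the gas phase to the SMD (solvation model based on density) continuum model of acetonitrile at B3LYP-D3(BJ)/def2-SVP, in electronic energy, moves the barrier, counted from the minimum at the reactant end of the path, by 0.0 kcal/mol: the two values count as about the same. And where does the step end? You arrive at a reaction energy of -11.6 kcal/mol between the minima at the two ends of the path, in electronic energy at ωB97M-V/def2-TZVP//B3LYP-D3(BJ)/def2-SVP in the gas phase.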